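`Fc1ccccc1[CH:7]=[CH2:3].C[C:5](=[O:4])[O:9][OH:1]>>Fc1ccccc1[C@H:7]1[CH2:3][O:1]1.C[C:5]([OH:4])=[O:9]`

`CC(C)(C)[CH:7]=[CH2:3].C[C:5](=[O:4])[O:9][OH:1]>>CC(C)(C)[C@@H:7]1[CH2:3][O:1]1.C[C:5]([OH:4])=[O:9]`

As drawn, from left to right, either reaction is an epoxidation of an alkene by a peracid (the Prilezhaev reaction).

One thing separates the two drawings: the group on C7. The 2-fluorophenyl member carries a benzene ring there, with fluorine on the ring carbon next to the one attached to C7. The tert-butyl member has, at that same place, a carbon bearing three methyl groups. In each member the alkene is a terminal one, with C7 double-bonded to the methylene carbon C3. The partner in both is peracetic acid: a methyl group on the carbonyl carbon C5, O4 as the carbonyl oxygen, and O9 linking C5 to the peroxide oxygen O1, which holds H1. The bond changes are the same in both members. The O1-O9 bond breaks, and O1 bonds to both alkene carbons, so C3-O1 and C7-O1 form while C3-C7 drops to a single bond. H1 passes from O1 to O4: O1-H1 breaks and H1-O4 forms. In the same step, C5-O4 drops to a single bond and O9-C5 rises to a double bond. The changed group sits directly on C7, an atom that gains a bond to oxygen. The products are acetic acid and an epoxide bearing that group. The epoxide is a three-membered ring of two carbons and one oxygen.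

At 1.0 kcal/mol or less a gap counts as too close to call; the barriers are given in electronic energy, in the gas phase; the zero of both barriers is the separated molecules; the energies at both levels rest on the geometries optimised at B3LYP-D3(BJ)/def2-SVP.

At M06-2X/def2-TZVP one finds a barrier of 28.0 kcal/mol for the 2-fluorophenyl member and of 26.7 kcal/mol for the tert-butyl member: the two lie 1.3 kcal/mol apart, and the tert-butyl member has the lower barrier.

For the 2-fluorophenyl member the barrier at ωB97M-V/def2-TZVP is 24.9 kcal/mol, for the tert-butyl member it is 22.8 kcal/mol: the tert-butyl member has the lower barrier, by 2.1 kcal/mol.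

Going from M06-2X/def2-TZVP to ωB97M-V/def2-TZVP, the barrier of the 2-fluorophenyl member moves by -3.1 kcal/mol, that of the tert-butyl member by -3.9 kcal/mol; the gap, the tert-butyl member's barrier less the 2-fluorophenyl member's, goes from -1.3 kcal/mol to -2.1 kcal/mol: a move of 0.8 kcal/mol.

Taking the counted pairs of the class together, 570 pairs of 412 reactions, a barrier's move has a median size of 4.1 kcal/mol, a gap's move one of 0.2 kcal/mol, and eight of ten gaps move by no more than 0.5 kcal/mol; 443 of the pairs have a gap that is called at M06-2X/def2-TZVP: at ωB97M-V/def2-TZVP the order is kept in 422 of these, turned round in none and too close to call in 21; this pair is one of those counted.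

If a further pair of this class is in question, the gap at ωB97M-V/def2-TZVP is usually found within 0.5 kcal/mol of the gap at M06-2X/def2-TZVP; against a gap's 0.2 kcal/mol, a barrier's own median move is 4.1 kcal/mol: twice as much or more; none of these numbers says how accurate either level is.

The gap of this pair moves by 0.8 kcal/mol, which lies beyond the 0.5 kcal/mol that covers eight cases of ten; the order of the two holds, with the tert-butyl member the lower at M06-2X/def2-TZVP as at ωB97M-V/def2-TZVP.

How often such an estimate holds was counted on some computed cases of the class; for further cases it may hold less often.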